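Which bonds have to be made and broken in `COC(=O)c1ccc([C:6](=O)[O:5]/[CH:7]=[N:2]/C)cc1>>COC(=O)c1ccc([C:6](=O)[N:2](C)[CH:7]=[O:5])cc1`? N2-C6 forms and O5-C6 breaks. One bond forms and one breaks, and these two are the only bonds that appear or vanish between the two sides as drawn.

What happens to the bonds at C7? On the left, C7 holds a double bond to N2 and a single bond to O5. On the right the two have traded places: C7-O5 rises to a double bond and C7-N2 drops to a single bond. C7 is bonded to both N2 and O5 on each side of the arrow, and it keeps its hydrogen.

What travels? The acyl group built on C6 does: that carbon, its carbonyl oxygen and the benzene ring that bears it. O5 and N2 are both bonded to C7, so the acyl group passes from one end of a three-atom chain to the other.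

What stays untouched? The methyl group stays on N2. The methyl ester group sits on the ring at the position opposite C6, carries no label, and is drawn alike on both sides.

What kind of compound results? In the reactant, N2 has two carbon neighbours, the methyl carbon and C7, and O5 also has two, C6 and C7. In the product, N2 has three carbon neighbours, the methyl carbon, C6 and C7, and O5 has C7 alone. C6 and C7 each hold a double bond to an oxygen, so the product is an imide. No atom carries a formal charge on either side.

How high is the barrier for this transfer?

Energies are electronic, at B3LYP-D3(BJ)/def2-SVP; the barrier is counted from the minimum at the reactant end of the path; each number in a solvent rests on single points at the gas-phase geometries and is set against the gas phase; 0.5 kcal/mol or less counts as about the same. The calculation gives this transfer a barrier of 20.6 kcal/mol in the gas phase. In the conductor-like model acetonitrile lowers the barrier by 0.8 kcal/mol and toluene lowers it by 0.4 kcal/mol: the second counts as about the same as in the gas phase. In SMD acetonitrile lowers the barrier by 0.8 kcal/mol and toluene lowers it by 0.9 kcal/mol. For each solvent the two continuum models, the conductor-like one and SMD, give barriers within 0.5 kcal/mol of each other.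

By charge is meant the IAO charge. The labelled atoms are N2, the nitrogen bearing the methyl group; O5, the oxygen bonded to C7 on both sides; C6, the carbonyl carbon on the ring; and C7, the carbon bearing the hydrogen; at them N2-C6 forms, O5-C6 breaks, C7-O5 rises to a double bond and C7-N2 drops to a single bond. At the transition state the labelled atoms bear about as much charge, signs aside, as at the reactant end of the path. In every 100 steps computed alike whose labelled atoms bear about as much charge, signs aside, at the transition state, acetonitrile in the conductor-like model lowers the barrier in 46, raises it in 18 and leaves it about the same in 36: this step belongs to the 46 with the lower barrier; in SMD acetonitrile lowers this step's barrier.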